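`O=S(=O)(c1ccccc1)[CH:2]=[N+:8]=[N-:7].FC(F)[C:9]#[CH:4]>>O=S(=O)(c1ccccc1)[C@@H:2]1[N:8]=[N:7][CH:4]=[C:9]1C(F)F`

`c1ccc([CH:2]=[N+:8]=[N-:7])cc1.FC(F)[C:9]#[CH:4]>>FC(F)[C:9]1=[CH:4][N:7]=[N:8][C@H:2]1c1ccccc1`

Each of the two reactions drawn here, read from left to right, is a 1,3-dipolar cycloaddition of a diazo compound to an alkyne.

The two structures differ at one place, the group on C2: phenylsulfonyl in the phenylsulfonyl member, phenyl in the phenyl member. In the phenylsulfonyl member a sulfur atom is bonded to C2 and carries two oxygen atoms and a benzene ring; in the phenyl member a benzene ring is bonded to C2 directly through one of its carbon atoms. Each diazo compound holds a chain of three atoms, C2, N8 and N7, with a formal positive charge on the central N8 and a formal negative charge on the terminal N7; C2 also bears one hydrogen. The partner is the same molecule in both members, a terminal alkyne in which C9 carries a difluoromethyl group and C4 carries a hydrogen. In both members two bonds form, C2-C9 and N7-C4. C2-N8 drops to a single bond and C9-C4 drops to a double bond; the drawing shows no atom leaving. The changed group stands directly on C2, an atom that gains a new bond. Each product is a five-membered ring of C2, N8, N7, C4 and C9, with the two nitrogen atoms joined by a double bond. In that ring C2 is a saturated carbon bearing one hydrogen and the varied group.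

Which barrier is the lower is said only for gaps over 1.0 kcal/mol; both members' barriers are counted from the separated molecules; the kind of energy and the medium stay the same throughout: electronic energy, in the gas phase; no structure is optimised anew for either level: the geometries are those of B3LYP-D3(BJ)/def2-SVP. At M06-2X/def2-TZVP, the phenylsulfonyl member has a barrier of 16.2 kcal/mol and the phenyl member one of 12.7 kcal/mol; the gap is 3.5 kcal/mol, and the lower barrier is the phenyl member's. At ωB97M-V/def2-TZVP the barrier is 14.5 kcal/mol for the phenylsulfonyl member and 11.0 kcal/mol for the phenyl member: the two lie 3.5 kcal/mol apart, and the phenyl member has the lower barrier. From M06-2X/def2-TZVP to ωB97M-V/def2-TZVP the phenylsulfonyl member's barrier moves by -1.7 kcal/mol and the phenyl member's by -1.7 kcal/mol; the gap, the phenyl member's barrier less the phenylsulfonyl member's, stays at -3.5 kcal/mol: no move, to the tenth. Over 329 counted pairs, made of 315 reactions of this class, a gap moves by 0.2 kcal/mol in the median where a barrier moves by 1.7 kcal/mol (sizes alone), and by 0.5 kcal/mol or less in eight pairs of ten; the order that is called at M06-2X/def2-TZVP, in 252 pairs, stands at ωB97M-V/def2-TZVP in 239, is turned round in none and is too close to call in 13; the count holds this pair too. With a further pair of the class in view, the gap at ωB97M-V/def2-TZVP is estimated as the gap at M06-2X/def2-TZVP, plus or minus 0.5 kcal/mol in eight cases of ten; a single barrier is another matter: its median move, 1.7 kcal/mol, is at least twice the gap's, 0.2 kcal/mol; how true either level is lies outside these numbers. For this pair the gap's move is 0.0 kcal/mol: within the 0.5 kcal/mol of eight in ten; the pair's order holds: the phenyl member has the lower barrier at M06-2X/def2-TZVP and at ωB97M-V/def2-TZVP.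

How often such an estimate holds was counted on some computed cases of the class; for further cases it may hold less often.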